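The reaction `C/[N+:5]([CH2-:3])=[CH:2]/C#N.O=C(C(F)(F)F)[CH:6]=[CH2:9]>>C[N:5]1[CH2:3][C@@H:6](C(=O)C(F)(F)F)[CH2:9][C@H:2]1C#N` joins two small neutral molecules, and the groups on and next to their reacting atoms can be read off the drawing. The step drawn here, read from left to right, is a 1,3-dipolar cycloaddition of an azomethine ylide to an alkene. In the ylide `C/[N+:5]([CH2-:3])=[CH:2]/C#N`, the central nitrogen N5 carries a formal positive charge and a methyl group, and it is bound to two carbons. C3 is a methylene end with a formal negative charge, joined to N5 by a single bond as drawn. C2 is linked to N5 by a double bond and bears one hydrogen and a cyano group. The two ends of the ylide are thus different: one carries hydrogens alone, the other a cyano group. The alkene `O=C(C(F)(F)F)[CH:6]=[CH2:9]` has its double bond between C6 and C9. C9 is an unsubstituted methylene end with two hydrogens. C6 bears one hydrogen and the carbonyl carbon of a ketone, and that carbonyl carbon also carries a trifluoromethyl group. Two bonds form between the molecules. C2-C9 forms, joining the cyano-bearing end of the ylide to the methylene end of the alkene. C3-C6 forms, joining the methylene end of the ylide to the alkene carbon that bears the ketone. The C9-C6 double bond drops to a single bond, and so does the C2-N5 double bond. The product `C[N:5]1[CH2:3][C@@H:6](C(=O)C(F)(F)F)[CH2:9][C@H:2]1C#N` contains a new five-membered ring of N5, C3, C6, C9 and C2. N5 is now a neutral amine nitrogen with its methyl group, C2 a stereocentre bearing hydrogen and the cyano group, and C6 a stereocentre bearing hydrogen and the ketone. C3 and C9 are ring methylene groups. Electronic energies in the gas phase, barriers from the complex of the two partners; both levels on geometries from B3LYP-D3(BJ)/def2-SVP. From the separated molecules this step's barrier at M06-2X/def2-TZVP reads -4.5 kcal/mol: the minus sign means that the saddle point lies below them; they first bind to a complex 6.5 kcal/mol below them, and from that complex the barriers here are counted. This step's barrier reads 2.0 kcal/mol at M06-2X/def2-TZVP and 1.6 kcal/mol at ωB97M-V/def2-TZVP, a move by -0.4 kcal/mol. For that change the class's median is -0.3 kcal/mol over 308 steps computed alike; eight of ten lie between -0.6 kcal/mol and +0.2 kcal/mol; this step lies inside that span. The class's median move, -0.3 kcal/mol, is small: what counts on a next step of this class computed alike is the allowance: the barrier at M06-2X/def2-TZVP with the median added came within 0.5 kcal/mol of the barrier at ωB97M-V/def2-TZVP in eight of ten or more of these steps. For this step too the sum came within the allowance: 1.7 kcal/mol, 0.1 kcal/mol from its barrier at ωB97M-V/def2-TZVP; taken as it is, the barrier at M06-2X/def2-TZVP misses that at ωB97M-V/def2-TZVP by 0.4 kcal/mol; this step is itself among the 308 steps counted.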